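`COc1cccc(N2[CH2:5][CH:1]=[CH:8][CH2:3]2)c1`

The five-membered ring of the reactant holds one nitrogen and four carbons. That nitrogen carries an aryl ring, which bears a methoxy group in the meta position. C5 and C3 both sit next to the nitrogen, and each is a methylene carbon: C5 bears H5 and C3 bears H3. C5 is joined to C1, C3 is joined to C8, and C1 and C8 share the ring double bond. The step as drawn is `COc1cccc(N2[CH2:5][CH:1]=[CH:8][CH2:3]2)c1>>COc1cccc(-n2[cH:5][cH:1][cH:8][cH:3]2)c1.[H][H]`. The step drawn here, read from left to right, is a loss of dihydrogen from a five-membered ring (a 1,4-elimination across the ring). H5-H3 forms, while H5-C5 and C3-H3 break. C5-C1 and C8-C3 gain double-bond character, and C1-C8 drops to a single bond.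

From these structures the forecaster reasoned that one transition state would suffice. The forecaster concluded that nothing pointed to an intermediate, so the path should run in one stage. The forecaster pictured H3 and H5 drawing together while their bonds to carbon lengthened. The forecaster assumed that this motion would carry a geometric cost, and it expected the nitrogen lone pair and the aryl group to soften the barrier slightly. From that cost the forecaster guessed a value for the barrier. The forecaster expected C3-H3 to change before H5-H3, since H5-H3 should gain strength only once C3-H3 and H5-C5 were largely broken. It judged that the transition state should sit near the middle of the path.

Two conventions apply to the discussion of the path. The setting, unless another is named: electronic energy, B3LYP-D3(BJ)/def2-SVP, the gas phase, with a barrier measured from the minimum at the reactant end of the path. Bond orders are Wiberg bond orders in the IAO basis and charges are IAO charges.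

Attention goes to H5 and H3, the two atoms that leave C5 and C3: at 4% of the stretch of the path in which the bonds change, the electronic energy at B3LYP-D3(BJ)/def2-SVP in the gas phase is 29.0 kcal/mol above the minimum at the reactant end of the path, with H5-H3 at 1.66 Å (bond order 0.05), H5-C5 at 1.19 Å (0.86), C3-H3 at 1.19 Å (0.85).

How far along the stretch does the transition state lie? 36% of the stretch of the path in which the bonds change lies before the transition state.

How high is the saddle point? The calculation gives a barrier that comes to 55.4 kcal/mol in electronic energy above the minimum at the reactant end of the path at ωB97M-V/def2-TZVP//B3LYP-D3(BJ)/def2-SVP in the gas phase. Next to that barrier stands a barrier that comes to 54.1 kcal/mol in electronic energy above the minimum at the reactant end of the path at B3LYP-D3(BJ)/def2-SVP in the gas phase. The blind forecast of 40.0 kcal/mol for the barrier in electronic energy above the minimum at the reactant end of the path at B3LYP-D3(BJ)/def2-SVP in the gas phase lies 14.1 kcal/mol under the calculated value. As to the position of the saddle point, the blind forecast that the transition state would be central holds: the three forming and breaking bonds have made 45% of their change in bond order at the transition state, on average: by that measure (under 40% early, over 60% late) it is central; where it lies on the way, in per cent of the stretch, is another measure.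

Do C3-H3 and H5-C5 keep pace along the path? Along the path C3-H3 and H5-C5 change together. And how do these two bonds compare at the transition state? C3-H3 and H5-C5 are about equally far along at the transition state. For the sequence of C3-H3 and H5-H3, the blind forecast that C3-H3 would change before H5-H3 along the path does not hold: along the path C3-H3 and H5-H3 change together. The forecast that the path would run in one stage holds: along the path the bonds change in one stage.

Turning to H5-H3, C3-H3 and H5-C5 once more, at 100% of the stretch of the path in which the bonds change, the electronic energy at B3LYP-D3(BJ)/def2-SVP in the gas phase is 21.6 kcal/mol above the minimum at the reactant end of the path, with H5-H3 at 0.77 Å (bond order 0.93), H5-C5 at 2.14 Å (0.04), C3-H3 at 2.14 Å (0.04). The path goes on beyond the point at 100% of that stretch: the energy there is still 12.4 kcal/mol above the minimum at the product end of the path. The step shows a reaction energy that comes to 9.2 kcal/mol in electronic energy between the minima at the two ends of the path at B3LYP-D3(BJ)/def2-SVP in the gas phase.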